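Start with what the drawing shows. In `C=[C:4]([C:8](=O)O)[C:3](=O)[NH2:9]` the atom C4 carries three things: a terminal methylene group through a double bond, the carboxylic acid carbon C8, and the amide carbonyl carbon C3, which in turn holds the amino nitrogen N9. The products are `O=[C:8](O)[NH2:9]` and `C=[C:4]=[C:3]=O`. Reading one side against the other, the amino group changes its partner. C8-N9 forms, C8-C4 breaks and C3-N9 breaks, while C3-C4 rises to a double bond. The acid carbon thus leaves with the nitrogen, and C4 and C3 stay behind in a chain of cumulated double bonds that ends in oxygen. At the saddle point the reacting atoms C4, C8, N9 and C3 form a ring of four atoms.

What has to be known next? How high is the climb to that four-membered arrangement? And how does the number differ when other levels are applied as single points to the same optimised set of structures, the saddle point and the minima on both sides? Before any energy is quoted its terms need fixing: the level is B3LYP-D3(BJ)/def2-SVP in the gas phase and the energies are given in electronic energy, unless something else is named; a barrier is counted from the minimum at the reactant end of the path.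

For the barrier itself, on the geometries optimised at B3LYP-D3(BJ)/def2-SVP, the saddle point's and those of the minima on both sides, the barrier in electronic energy above the minimum at the reactant end of the path in the gas phase comes to 81.3 kcal/mol at B3LYP-D3(BJ)/def2-SVP, 81.6 kcal/mol at B3LYP/def2-SVP and 80.2 kcal/mol at ωB97M-V/def2-TZVP.

Is the step paid back at the product end of the path? At the geometry's own level the calculation finds a 42.9 kcal/mol reaction energy in electronic energy between the minima at the two ends of the path at B3LYP-D3(BJ)/def2-SVP in the gas phase. The same functional taken bare of its correction term yields a 41.9 kcal/mol reaction energy in electronic energy between the minima at the two ends of the path at B3LYP/def2-SVP//B3LYP-D3(BJ)/def2-SVP in the gas phase. The third level returns a 44.2 kcal/mol reaction energy in electronic energy between the minima at the two ends of the path at ωB97M-V/def2-TZVP//B3LYP-D3(BJ)/def2-SVP in the gas phase.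

What remains to ask is the size of each shift in the barrier against the geometry's own level, taken in the same order. For the first, going from B3LYP-D3(BJ)/def2-SVP to B3LYP/def2-SVP//B3LYP-D3(BJ)/def2-SVP, in electronic energy in the gas phase, moves the barrier, counted from the minimum at the reactant end of the path, by 0.2 kcal/mol, which counts as about the same. For the second, going from B3LYP-D3(BJ)/def2-SVP to ωB97M-V/def2-TZVP//B3LYP-D3(BJ)/def2-SVP, in electronic energy in the gas phase, lowers the barrier, counted from the minimum at the reactant end of the path, by 1.2 kcal/mol.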